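How far along its path does the saddle point of this step lie, how does that go with the reaction energy inside its class and from class to class, and does this step go with its class?

In `FC(F)(F)[C:8]([CH:3]=[C:2]=[O:5])=[O:6].CS[C:9]#[CH:7]>>CS[c:9]1[o:6][c:8](C(F)(F)F)[cH:3][c:2](=[O:5])[cH:7]1`, the trifluoromethyl group sits on C8, and C8 also carries O6 as a carbonyl oxygen. Next to C8 stands C3, which bears one hydrogen and is joined by a double bond to C2. C2 is in turn doubly bonded to O5, so C3, C2 and O5 make up the ketene unit, and the carbonyl carbon C8 is attached at its C3 end. In the alkyne `[CH:7]#[C:9]SC`, the methylthio group sits on C9 through its sulfur atom. C7, at the other end of the triple bond, bears one hydrogen. The reacting atoms of the ketene partner thus carry the trifluoromethyl group next to O6 and a hydrogen on C3, while those of the alkyne carry sulfur on C9 and a hydrogen on C7.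

As drawn, from left to right, this step is a [4+2] cycloaddition of an alpha-oxoketene with an alkyne to a 4H-pyran-4-one.

Two bonds form in this step. O6-C9 joins the carbonyl oxygen to the alkyne carbon that bears the methylthio group. C2-C7 joins the central ketene carbon to the alkyne carbon that bears the hydrogen. No bond breaks outright as drawn; the others change their order. O6-C8 drops to a single bond, C8-C3 rises to a double bond, C3-C2 drops to a single bond, and C9-C7 drops from a triple to a double bond.

The product `CS[c:9]1[cH:7][c:2](=[O:5])[cH:3][c:8](C(F)(F)F)[o:6]1` is a six-membered ring with one oxygen in it. Going round that ring, O6 stands between C8 and C9, C7 between C9 and C2, and C3 between C2 and C8. O6, C8, C3 and C2 come from the ketene partner, C7 and C9 from the alkyne. O5 remains on C2 as a carbonyl oxygen outside the ring. The trifluoromethyl group remains on C8, the methylthio group on C9, and C3 and C7 each keep their hydrogen.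

Counted from the complex of the two partners, the energies are electronic, at B3LYP-D3(BJ)/def2-SVP in the gas phase; how far a bond has come is measured by the share made of its change in Wiberg bond order from end to end of the path. The step has a barrier of 11.3 kcal/mol and a reaction energy of -54.4 kcal/mol. The saddle point has O6-C9 at 2.84 Å (bond order 0.01) and C2-C7 at 2.09 Å (bond order 0.31). There the two forming bonds have come 14% of their way on the mean; in its class, 286 steps computed alike, the median is 24% and eight of ten lie between 15% and 27%: this step lies at the lower edge of that span, within a point of its end. Of these steps the half with a reaction energy of -58.4 kcal/mol or under has its saddle points at a median of 23%, the other half at 25%: in this class the bonds have come less far at the saddle points of the more downhill steps; this step is of the less downhill half. Its class beside two others computed alike, in the order of their median reaction energies; each gives that median and the median of how far the bonds have come at the saddle points: this step's class, 286 steps: -58.4 kcal/mol, 24%; a 1,3-dipolar cycloaddition of a nitrone to a nitrile, 60 steps: -16.6 kcal/mol, 40%; a 1,3-borotropic shift of an allylboron compound, 142 steps: +4.5 kcal/mol, 54%. Over the steps of this step's class the bond in O6-C9's place is the further along at the saddle point in 0 of every 100, the one in C2-C7's place in 66; in 34 the two are level or no call can be made; in this step C2-C7 is the further along. Within 9 points of the median of this step's class: there lie eight of ten or more of its steps, and so much a next step of the class has to allow for; less far the more downhill that next step is.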